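`C([C@H:4]([CH:1]1[CH2:6][CH2:7][N:3]([CH2:2][CH2:5]1)S(=O)(c1ccc(Cl)cc1)=O)N)(N1[C@H]2C[C@H]2C[C@H]1C#N)=O`

The amino group on C4, the amide beyond it, the fused bicyclic nitrile and the chlorophenylsulfonyl group on N3 stay attached in the same way on both sides of this step. The molecule is this one: `C([C@H:4]([CH:1]1[CH2:6][CH2:7][N:3]([CH2:2][CH2:5]1)S(=O)(c1ccc(Cl)cc1)=O)N)(N1[C@H]2C[C@H]2C[C@H]1C#N)=O`. OrbMol v2 (a neural network potential) supplied both geometries and energies. The atoms in motion are C5-C2-N3-C7-C6-C1, with N3 across the ring from C1 and the side chain joined to C1 through C4. No bond forms or breaks: this is a piperidine ring leaving its chair. C4 on C1 is axial in the starting chair. A chair with an axial group need not be the lower of the ring's two chairs.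

The forecaster, given only the drawing and the motion, read N3 as rather flat, its lone pair delocalised toward sulfur, and reasoned that this softened the torsions around it, leaving the ring a barrier somewhat below that of a carbocycle. The start looked like the less favourable chair, with the branched aminoacyl carbon C4 pressing against the axial hydrogens on the ring carbons next to N3. Part of that strain was judged to ease as the ring twisted and C4 swung toward a pseudo-equatorial or isoclinal position, which would lower both the barrier and the end energy against an ordinary chair-to-twist-boat change. The sulfonyl group was expected to stay roughly in place, its aryl ring swinging only slightly as N3 adjusted. The amide and the bicyclic nitrile unit were treated as a passive load, rotating a little about the C1-C4 bond to avoid ring hydrogens. Any contact lost between side chain and ring was taken to cost a little, offsetting part of the relief. On these grounds the forecaster committed to a half-chair-like barrier and a twist-boat above the start.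

From the chair the ring goes over to a twist-boat. The potential was fitted to ωB97M-V in def2-TZVPD. Two coordinates follow the path, one local to N3 and one for the whole ring. In the chair the sum of the three bond angles at N3 is about 345°, at the transition state 360°, in the twist-boat about 355°. The total pucker of the ring moves from 0.56 Å through 0.60 Å in the transition structure to 0.74 Å. Gas-phase electronic energy is meant, counted from the first minimum. The ring crosses a barrier of 5.1 kcal/mol. A single initial conformer lies behind the barrier. The end lies 3.7 kcal/mol above the start. The twist-boat holds a barrier of 1.4 kcal/mol for the way back. Set against the forecast, the two verdicts read as follows. The guess of 8.5 kcal/mol for the barrier proved 3.4 kcal/mol too high. The guess for the end minus the start, 3.5 kcal/mol, turned out 0.2 kcal/mol too low. The opposite chair lies beyond this step and was left out.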